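`CC[C:2](=[O:4])/[CH:8]=[C:6](/C)[O:5][C:9](=O)C1CCC1`

An ethyl group sits on C2, which bears the ketone oxygen O4. A methyl group sits on C6, which bears the ester oxygen O5. C8 carries one hydrogen and links C2 to C6, so both oxygens hang on the same chain of three carbons. C9 is the carbonyl carbon of the ester, bears a cyclobutane ring and keeps its own carbonyl oxygen on both sides of the arrow. The step as drawn is `CC[C:2](=[O:4])/[CH:8]=[C:6](/C)[O:5][C:9](=O)C1CCC1>>CC/[C:2]([O:4][C:9](=O)C1CCC1)=[CH:8]/[C:6](C)=[O:5]`.

As drawn, from left to right, this step is a 1,5-shift of an acyl group between the two oxygens of an enol ester of a 1,3-dicarbonyl compound.

Which bonds must change? O4-C9 forms and O5-C9 breaks. In the drawing O4-C2 drops to a single bond and C8-C6 drops to a single bond, while C2-C8 rises to a double bond and C6-O5 rises to a double bond.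

What would one expect from these structures alone? The forecaster pictured O4 attacking C9 while O5 let go. The forecaster reasoned that the two ends differed only by an ethyl against a methyl substituent, so the transition state should sit close to the midpoint. The forecaster reasoned that the departing oxygen would spread its charge over the conjugated chain, and it inferred that neither bond change would need much help from the other. The attack of O4 should still lead slightly, with the loss of O5 lagging a little. The forecaster expected no discrete tetrahedral intermediate, so the path should run through one transition state. The forecaster assumed that a pyramidalized acyl carbon at C9 would fix the cost of the transfer, and it thought the cyclobutyl group would neither help nor hinder much.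

Now the path itself. The level is B3LYP-D3(BJ)/def2-SVP in the gas phase and the energies are given in electronic energy, unless something else is named; a barrier is counted from the minimum at the reactant end of the path. By bond order is meant the Wiberg bond order in the IAO basis, by charge the IAO charge.

How far does C9 stand from O4 and O5 on the climb? 25% into the stretch of the path in which the bonds change, the electronic energy at B3LYP-D3(BJ)/def2-SVP in the gas phase stands at 5.8 kcal/mol above the minimum at the reactant end of the path; O4-C9 is 2.15 Å long (bond order 0.13), O5-C9 is 1.45 Å long (0.84).

Where does the transition state lie? The transition state lies at 51% of the stretch of the path in which the bonds change. The blind forecast that the transition state would be central holds: judged by how far the bond changes have come at the transition state, 50% on average (under 40% early, over 60% late), the transition state is central; the per cent of the stretch says where it lies on the way, which is another measure.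

How high does it stand? The calculation gives a barrier in electronic energy above the minimum at the reactant end of the path at ωB97M-V/def2-TZVP//B3LYP-D3(BJ)/def2-SVP in the gas phase that comes to 14.0 kcal/mol. Beside it stands a barrier in electronic energy above the minimum at the reactant end of the path at B3LYP-D3(BJ)/def2-SVP in the gas phase that comes to 12.7 kcal/mol. The blind forecast of 29.0 kcal/mol for the barrier in electronic energy above the minimum at the reactant end of the path at B3LYP-D3(BJ)/def2-SVP in the gas phase came out 16.3 kcal/mol too high.

In what sequence do O4-C9 and O5-C9 change? The blind forecast that O4-C9 would change before O5-C9 along the path does not hold: along the path O5-C9 and O4-C9 change together. O5-C9 reaches half of its change at 50% of the stretch of the path in which the bonds change, and O4-C9 reaches half of its change at 52% of that stretch.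

On the shape of the path, the blind forecast that the path would run in one stage holds: the path has a single stage.

Beyond the transition state the same three atoms come back into view, with C9 now the partner of O4. 74% into the stretch of the path in which the bonds change, the electronic energy at B3LYP-D3(BJ)/def2-SVP in the gas phase stands at 6.3 kcal/mol above the minimum at the reactant end of the path; O4-C9 is 1.46 Å long (bond order 0.83), O5-C9 is 2.11 Å long (0.15).

The point at 74% of that stretch is not the path's end: its energy stands 5.7 kcal/mol above the minimum at the product end of the path. Last comes a 0.6 kcal/mol reaction energy in electronic energy between the minima at the two ends of the path at B3LYP-D3(BJ)/def2-SVP in the gas phase.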